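In `Fc1c(F)c(F)c([C:8]#[CH:3])c(F)c1F.C[BH:4]C>>C[B:4](C)[C:8](c1c(F)c(F)c(F)c(F)c1F)=[CH2:3]`, C8-B4 and C3-H4 have to be made and B4-H4 has to be broken. As drawn, from left to right, this step is a hydroboration of an alkyne by a free monomeric borane, boron and hydrogen adding to one side over four centres. Partner A is `[CH:3]#[C:8]c1c(F)c(F)c(F)c(F)c1F`, which bears C3 and C8, and partner B is `C[BH:4]C`, which bears B4 and H4. In partner A, C8 bears a benzene ring with five fluorine atoms and C3 bears one hydrogen of its own. In partner B, the boron atom B4 carries two methyl groups besides H4. C8-C3 is drawn triple in partner A and double in the product. The drawing leaves several questions open. How long are the three bonds at the saddle point, how far has each come, which partner gives up electrons, how high is the climb, and where does the step end?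

The optimised saddle point has a single imaginary frequency of 366i cm-1 and lengths of 1.83 Å for C8-B4 and 1.78 Å for C3-H4 and 1.25 Å for B4-H4 at the transition state. In what comes next, by bond order is meant the Wiberg bond order in the IAO basis, by charge the IAO charge, at B3LYP-D3(BJ)/def2-SVP. Which of the bonds has moved furthest from its starting state? C8-B4 has made 47% of its change in bond order at the transition state, and C3-H4 has made 15% of its change in bond order. For the bond being broken, B4-H4 has made 26% of its change in bond order. C8-B4 is further along than C3-H4 at the transition state, and at the transition state, B4-H4 is less advanced than C8-B4. Where does this place the structure between the two ends of the path? On average the three forming and breaking bonds stand at 29% of their change in bond order at the transition state, and the saddle point is early. In the calculation, along the path the bonds change in one stage.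

Which partner gives electrons, and which receives them? Partner A has given up 0.16 e of charge at the transition state, and partner B has taken up 0.16 e of charge at the transition state. B4 carries 0.21 e on B4 at the reactant end of the path and then 0.05 e on B4 at the transition state.

Now the energies: what follows is electronic energy at PBE0-D3(BJ)/def2-TZVP on geometries from B3LYP-D3(BJ)/def2-SVP in the gas phase, with each barrier counted from the separated molecules, wherever nothing else is named. How high is the climb? The calculation gives a barrier of 0.5 kcal/mol in electronic energy above the separated molecules at PBE0-D3(BJ)/def2-TZVP//B3LYP-D3(BJ)/def2-SVP in the gas phase. The same saddle point also carries a barrier of 4.6 kcal/mol in electronic energy above the complex of the two partners at PBE0-D3(BJ)/def2-TZVP//B3LYP-D3(BJ)/def2-SVP in the gas phase. How much does the height depend on the method? One set of structures, the saddle point and the minima on both sides as optimised at B3LYP-D3(BJ)/def2-SVP, gives a barrier in electronic energy above the separated molecules in the gas phase of 2.6 kcal/mol at B3LYP-D3(BJ)/def2-SVP, 11.0 kcal/mol at B3LYP/6-31G(d), 4.6 kcal/mol at M06-2X/6-311+G(d,p), 5.0 kcal/mol at ωB97X-D/6-311+G(d,p) and 0.5 kcal/mol at PBE0-D3(BJ)/def2-TZVP.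

What does it cost, in electronic energy, to bend each partner into the shape of the saddle point? The electronic distortion energy of partner A at B3LYP-D3(BJ)/def2-SVP in the gas phase, 6.2 kcal/mol, is smaller than that of partner B, 17.2 kcal/mol. For the whole balance, the 6.2 kcal/mol of electronic energy to distort partner A, the 17.2 kcal/mol of electronic energy to distort partner B and the electronic interaction energy of -20.8 kcal/mol between them add up to the barrier of 2.6 kcal/mol in electronic energy above the separated molecules at B3LYP-D3(BJ)/def2-SVP in the gas phase.

On the product side, the step closes with a reaction energy that comes to -55.0 kcal/mol in electronic energy between the separate, relaxed molecules of the two sides at PBE0-D3(BJ)/def2-TZVP//B3LYP-D3(BJ)/def2-SVP in the gas phase.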